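The question: which bonds change in the step `[H]/[C-:2]=[N+:5](\N)C(=C)C.C=[CH2:8]>>C=C(C)[N:5](N)[CH2:2][CH:8]=C`, and where does its barrier stand among the steps of its class?

C2 bears one hydrogen and a formal negative charge, and a double bond joins it to N5. N5 bears the formal positive charge and two further groups: an amino group and an isopropenyl group, whose attached carbon carries a methyl group and a doubly bonded methylene end. The other molecule is ethene, `C=[CH2:8]`, with four hydrogens and no other group; C8 is one of its two carbons, and H8 is one of the two hydrogens on C8.

The steps of its class are taken from two public data sets and computed anew: those in which the same pattern of bonds between the same elements forms, breaks and changes in order.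

The reacting atoms are C2, N5, C8 and H8, and four bonds change in the step. The C8-H8 bond breaks. H8 passes to C2, where the C2-H8 bond forms. The C2-C8 bond forms in the same step, joining the carbon of the first molecule to the carbon of ethene that loses H8. The C2-N5 bond drops to a single bond. At the saddle point C2, C8 and H8 form a three-membered ring, and the C2-N5 bond lies outside it. The amino group and the isopropenyl group stay on N5 as drawn, and ethene keeps its carbon-carbon double bond as drawn.

The product, `C=[CH:8][CH2:2][N:5](N)C(=C)C`, has two new bonds at C2, which now bears two hydrogens, one of them the former H8, and a vinyl group attached through C8. N5 carries no formal charge in it, and C2 carries none, and the new group on N5 is an allyl group.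

The geometries come from B3LYP-D3(BJ)/def2-SVP; the barriers, electronic energies in the gas phase, count from the separated molecules.

The barrier of this step: 24.8 kcal/mol at M06-2X/def2-TZVP; 25.4 kcal/mol at ωB97M-V/def2-TZVP; the move, +0.6 kcal/mol.

Of its class 48 steps are computed alike: for them that move has a median of +1.0 kcal/mol, and eight of ten lie between +0.1 kcal/mol and +1.9 kcal/mol: this step lies inside that span.

What to allow for on a next step of this class computed alike: 0.9 kcal/mol around the barrier at M06-2X/def2-TZVP with the class's median added, as in eight of ten or more of these steps.

On this step itself 24.8 kcal/mol with the median added gives 25.8 kcal/mol, 0.4 kcal/mol from the 25.4 kcal/mol at ωB97M-V/def2-TZVP: within that allowance; taken as it is, the barrier at M06-2X/def2-TZVP misses that at ωB97M-V/def2-TZVP by 0.6 kcal/mol; this step is itself among the 48 steps counted.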